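Start at the reactant end of the path, before any bond has begun to change. The step as drawn, with labels on the reacting atoms: `C[C:9]#[N+:8][N-:5][C:4](c1ccc(Br)cc1)=[CH2:1]>>C[C:9]1=[N:8][N:5]=[C:4](c2ccc(Br)cc2)[CH2:1]1`. As drawn, from left to right, this step is a 1,5-electrocyclisation of an N-vinyl nitrile imine.

Reading the reactant along its chain, from the methyl end. A methyl group sits on C9. C9 is triple-bonded to N8, which carries the formal positive charge. N8 is single-bonded to N5, which carries the formal negative charge and has no substituent. N5 is single-bonded to C4, and C4 is double-bonded to C1, a terminal methylene carbon with two hydrogens. C4 also carries the aryl group, a phenyl ring with bromine at the para position. So the reacting atoms make an open chain running C9, N8, N5, C4, C1, with a carbon at each end and the two formal charges on the neighbouring nitrogens. The reactant is neutral overall.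

Now the other end of the drawing. The product is an isomer of the reactant: nothing leaves, nothing joins, and every hydrogen stays on the carbon that held it. It is a five-membered ring with two adjacent nitrogens, and it has no formal charges. Going round it: C9, N8, N5, C4, C1, and back to C9.

Bond by bond, as drawn. C9-C1 forms, and this new bond closes the ring. It is the one bond that forms, and no bond breaks. C9-N8 drops to a double bond. N5-C4 rises to a double bond. C4-C1 drops to a single bond. N5-N8 is drawn as a single bond in both structures.

What stands at the reacting atoms, for my later self. The new bond joins a carbon bearing a methyl group to a carbon bearing two hydrogens. The aryl group stands on C4, right next to C1. In the product C9 keeps its methyl group and C4 keeps its aryl group, and each of these two is a ring carbon double-bonded to a ring nitrogen. C1 keeps its two hydrogens and lies between C4 and C9. Neither nitrogen carries a group.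

Energies are electronic, at B3LYP-D3(BJ)/def2-SVP in the gas phase, counted from the minimum at the reactant end of the path; how far a bond has come means the share made of its change in Wiberg bond order between the path's two ends. 17.1 kcal/mol is the barrier, -41.3 kcal/mol the reaction energy. The saddle point in numbers: C9-C1 2.41 Å (bond order 0.31). At the saddle point the forming bond has come 25% of its way; its class, 104 steps computed alike, has a median of 26%, with eight of ten from 25% to 28%: this step lies at the lower edge of that span, within a point of its end. Cut in two at their median reaction energy, -39.9 kcal/mol, these steps stand so: the more downhill half has its saddle points at a median of 26%, the other half at 27%: within a point of each other: in this class the two halves do not part; this step is of the more downhill half. From class to class: of the 154 classes computed alike, the third whose median reaction energies are the most downhill (-108.0 kcal/mol to -35.0 kcal/mol) has its classes' saddle points at a median of 26%, the middle third 39%, the third at the uphill end (-10.0 kcal/mol to +38.3 kcal/mol) 51%; this step's class, at -39.9 kcal/mol, is of the first third; for related steps textbooks know this direction, the more downhill the earlier the saddle point, as the Hammond postulate. Within 2 points of the median of this step's class: there lie eight of ten or more of its steps, and so much a next step of the class has to allow for. With the geometries unchanged, a better level, ωB97M-V/def2-TZVP, gives this step a reaction energy of -51.7 kcal/mol. At ωB97M-V/def2-TZVP the median reaction energy for this step's class would be about -51 kcal/mol in place of -39.9 kcal/mol.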